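`Cl/[CH:4]=[CH:8]\[CH:9]=[CH2:5].O=C1C=CC(=O)[CH:6]=[C:7]1Cl`

The bonds to be made are C5-C6 and C4-C7, and the reaction as drawn is `Cl/[CH:4]=[CH:8]\[CH:9]=[CH2:5].O=C1C=CC(=O)[CH:6]=[C:7]1Cl>>O=C1C=CC(=O)[C@@H:6]2[CH2:5][CH:9]=[CH:8][C@H:4](Cl)[C@:7]12Cl`. The step drawn here, read from left to right, is a Diels-Alder reaction.

What are the two molecules? The diene `[CH2:5]=[CH:9]/[CH:8]=[CH:4]\Cl` is a chlorobutadiene, a chain of four carbons running C4, C8, C9, C5, with double bonds C8-C4 and C5-C9 joined by the single bond C9-C8. C5 is a methylene end. C4 bears one hydrogen and the chlorine, which stands cis to C9 across the double bond. The partner `O=C1C=CC(=O)[C:7](Cl)=[CH:6]1` is a chlorinated benzoquinone: a six-membered ring with two carbonyl groups opposite each other and two carbon-carbon double bonds. The one that reacts is C6-C7. C6 bears a hydrogen, C7 bears a chlorine, and each is bonded to a carbonyl carbon. The other ring double bond carries no label.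

Which atoms meet? C5 meets C6, and C4 meets C7, so the two chlorine-bearing carbons become neighbours. At the saddle point these four atoms, with C8 and C9, form a ring of six atoms, and the transition state is exo.

What becomes of the remaining bonds? Nothing breaks outright. C5-C9 drops to a single bond, C8-C4 drops to a single bond and C6-C7 drops to a single bond, while C9-C8 rises to a double bond.

What is new in the product? `O=C1C=CC(=O)[C@@:7]2(Cl)[C@@H:4](Cl)[CH:8]=[CH:9][CH2:5][C@@H:6]12` has a new six-membered carbon ring, fused to the old ring along C6-C7 and holding its one double bond at C9-C8. C4 now bears a hydrogen and a chlorine, C7 a chlorine and no hydrogen.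

On geometries from B3LYP-D3(BJ)/def2-SVP throughout: electronic energies in the gas phase, with barriers from the separated molecules. Between B3LYP-D3(BJ)/def2-SVP and ωB97M-V/def2-TZVP this step's barrier moves by +8.0 kcal/mol: from 15.8 kcal/mol to 23.8 kcal/mol. The 3,831 steps of its class computed alike show +6.7 kcal/mol in the median for that change, eight of ten between +4.2 kcal/mol and +8.0 kcal/mol: this step lies at the upper edge of that span. In eight of ten or more of these steps the class's median, added to the barrier at B3LYP-D3(BJ)/def2-SVP, gave the barrier at ωB97M-V/def2-TZVP to within 2.5 kcal/mol: on a next step of the class computed alike allow for that much. Held against this step: the sum, 22.5 kcal/mol, lies 1.3 kcal/mol from the barrier at ωB97M-V/def2-TZVP, 23.8 kcal/mol: inside the allowance.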